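`O=c1[nH]c(ccn1[C@@H]1O[CH2:5][C@]([C@H]1O)(CO)O)=O.c1ccc2C([N:7]([O:6])C(c2c1)=O)=O`

What barrier, and what lengths of the C5-H5 and H5-O6 bonds at the transition state, belong to the step `O=c1[nH]c(ccn1[C@@H]1O[CH2:5][C@]([C@H]1O)(CO)O)=O.c1ccc2C([N:7]([O:6])C(c2c1)=O)=O>>O1[C@H]([C@@H]([C@@](CO)(O)[CH:5]1)O)n1c(=O)[nH]c(=O)cc1.O=C1[N:7]([OH:6])C(=O)c2c1cccc2`?

The forecaster thought the ring ether oxygen beside C5 would weaken the C5-H5 bond, because its lone pair could overlap with the developing radical. The electrophilic oxyl radical should also gain from polar stabilisation, with some cationic character at C5 that the ring oxygen could relieve. Against this, the forecaster reasoned that the tertiary carbinol carbon and the electron-withdrawing nucleobase would reduce that donation slightly. It assumed that contacts between the sugar hydroxyl groups or the ring amide hydrogen and the imide carbonyl groups would stabilise the two partners on the reactant side. The forecaster expected part of that stabilisation to be lost at the transition state, which should raise the barrier. In the forecaster's view the step would be slightly uphill, so H5 should sit a little past the centre between C5 and O6. The forecaster expected C5-H5 to be stretched beyond its normal length, and H5-O6 should remain longer than a finished hydroxyl bond. The forecaster concluded with one figure for the barrier and one for each of the two lengths. The forecaster was shown the structures, the changing bonds, the method and the questions, but no number.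

Read off the drawn structures, the C5-H5 bond breaks and the H5-O6 bond forms, and N7 stays bonded to O6 on both sides.

As drawn, the step is a hydrogen atom transfer to the phthalimide N-oxyl radical.

OrbMol v2 (a neural network potential) supplied the energies and coordinates. The potential imitates ωB97M-V with def2-TZVPD. A small network taught on like steps at the potential's target DFT level corrected the electronic energies.

Counting starts at the two partners' complex, in gas-phase electronic energy.

The height asked for comes out as an activation barrier of 27.2 kcal/mol, and the blind guess of 17.0 kcal/mol for the barrier lies 10.2 kcal/mol under the calculated value. Only one starting conformer and arrangement of the partners was followed.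

For the oxyl oxygen and its nitrogen the computation shows an N7-O6 length of 1.25 Å at the start of the path, N7-O6 at 1.32 Å at the transition state and N7-O6 at 1.36 Å at the path's product end.

The substrate's bond to its transferred hydrogen appears with C5-H5 measuring 1.09 Å at the path's reactant end. Then comes C5-H5 at 1.32 Å at the saddle point, and the guess of 1.31 Å for C5-H5 is 0.01 Å shorter than the calculated value.

The bond to oxygen gives H5-O6 of length 0.98 Å at the end of the path. The length the question asks for is H5-O6 at 1.24 Å in the transition state, and the forecast of 1.21 Å for H5-O6 is 0.03 Å shorter than the calculated value. The electronic energies contain no zero-point energy, while a hydrogen moves in this step. Not drawn is a hydrogen bond at the end, from the former H5 to a hydroxyl oxygen (three bonds from C5). A hydrogen bond that is not drawn joins a hydroxyl hydrogen that stays on its atom to a carbonyl oxygen (two bonds from N7) at all three points. The drawing leaves out a hydrogen bond from a hydroxyl hydrogen of the substrate that stays on its atom to a carbonyl oxygen of the phthalimide oxyl (two bonds from N7), present at the transition state.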